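The forecaster saw the structures, the bonds that change, the level and the medium, and it saw no number from the calculation. The reaction as drawn is `C[N+:3](=[CH2:4])[N-:6]C(=O)C(F)(F)F.COC[CH:1]=[CH2:5]>>COC[C@H:1]1[N:6](C(=O)C(F)(F)F)[N:3](C)[CH2:4][CH2:5]1`. As drawn, from left to right, this step is a 1,3-dipolar cycloaddition of an azomethine imine to an alkene. Partner A is `[CH2:4]=[N+:3](C)[N-:6]C(=O)C(F)(F)F`, which bears N3, C4 and N6, and partner B is `[CH2:5]=[CH:1]COC`, which bears C1 and C5.

In partner A the methylene end C4 is double-bonded to the cationic nitrogen N3, which also bears a methyl group. N3 is joined to the anionic nitrogen N6, and N6 bears the trifluoroacetyl group. In partner B the terminal carbon C5 is double-bonded to C1, and C1 bears the methoxymethyl group. Two new bonds form, C4-C5 and N6-C1, while C4-N3 drops to a single bond and C5-C1 drops to a single bond. The product holds a five-membered ring with two adjacent nitrogens. The transition state in question has the exo shape.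

The forecaster reasoned that the trifluoroacetyl group would pull the lone pair of N6 into the carbonyl. It reasoned that the dipole would then react mainly through its empty orbital with the filled pi orbital of the alkene. The forecaster expected the unsubstituted carbon C5 to be the more nucleophilic alkene carbon and C4 to be the electrophilic end of the dipole. The forecaster pictured C4-C5 as the advanced bond of the two. N6-C1 should trail it, since a nitrogen tied up in an amide should bond to a substituted carbon later. The forecaster guessed a length for each bond, and it guessed the longer one for N6-C1. The forecaster concluded that the transition state should be early, since the forming bonds should still be long and the ring should still be open. The forecaster argued that a dipole with such a group should react readily, but that an unactivated alkene should hold the reaction back. It guessed a barrier from that balance, counted from the separated molecules.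

The calculation begins with the geometry. The optimised saddle point has a single imaginary frequency of 328i cm-1, and the path runs in one stage. Across the new carbon-carbon contact the structure shows C4-C5 measuring 2.11 Å at the transition state. The forecast of 2.20 Å for C4-C5 came out 0.09 Å too long, which counts as a hit. The contact between nitrogen and carbon shows N6-C1 measuring 2.38 Å. The forecast of 2.50 Å for N6-C1 came out 0.12 Å too long, which counts as a hit. The closed ring has C4-C5 measuring 1.53 Å at the product end of the path, beside N6-C1 measuring 1.49 Å.

The next question is how far the bonds have come. The charges are IAO charges and the bond orders are of Wiberg's kind, in the IAO basis, at B3LYP-D3(BJ)/def2-SVP. The two forming bonds carry a bond order of 0.41 for C4-C5 at the transition state and a bond order of 0.23 for N6-C1. The two bonds that end up single stand at a bond order of 1.38 for C4-N3 and a bond order of 1.54 for C5-C1. C4-C5 has made 40% of its change in bond order, and N6-C1 has made 23% of its change in bond order. The two forming bonds have made 31% of their change in bond order on average. The blind forecast that the transition state would be early holds: this is an early transition state.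

The motion across the saddle point divides between the two contacts: C4-C5 makes up 82% of the stretching of the two forming bonds in the imaginary mode, and N6-C1 makes up 18% of the stretching of the two forming bonds in the imaginary mode. As for the sequence, along the path C4-C5 changes before N6-C1. Charge passes between the molecules as well: partner A has taken up 0.10 e of charge at the transition state, and partner B has given up 0.10 e of charge at the transition state. On the orbital side, the gap from the HOMO of partner A to the LUMO of partner B at B3LYP-D3(BJ)/def2-SVP, 7.2 eV, is larger than the gap from the HOMO of partner B to the LUMO of partner A at B3LYP-D3(BJ)/def2-SVP, 4.5 eV.

Energies come next. Energies are given in electronic energy at ωB97X-D/def2-TZVP//B3LYP-D3(BJ)/def2-SVP in the gas phase and a barrier is counted from the separated molecules, unless something else is named. The cost of reaching the saddle-point shapes comes first: the electronic distortion energy of partner B at B3LYP-D3(BJ)/def2-SVP in the gas phase, 6.8 kcal/mol, is smaller than that of partner A, 15.7 kcal/mol. Set against this cost stands an electronic interaction energy of -22.6 kcal/mol between the two distorted partners at the transition state at B3LYP-D3(BJ)/def2-SVP in the gas phase. For the whole step, from one side of the reaction to the other, the calculation arrives at a reaction energy of -48.6 kcal/mol at ωB97X-D/def2-TZVP//B3LYP-D3(BJ)/def2-SVP in the gas phase, in electronic energy, between the separate, relaxed molecules of the two sides. The climb to the saddle point comes out as a barrier of 8.0 kcal/mol at ωB97X-D/def2-TZVP//B3LYP-D3(BJ)/def2-SVP in the gas phase, in electronic energy, above the separated molecules. The blind forecast of 18.0 kcal/mol for the barrier in electronic energy above the separated molecules at ωB97X-D/def2-TZVP//B3LYP-D3(BJ)/def2-SVP in the gas phase came out 10.0 kcal/mol too high.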